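`c1cc([C:9]([CH:5]=[CH2:4])=[N+:8]=[N-:3])co1`

Two groups sit on the diazo carbon C9 in the reaction `c1cc([C:9]([CH:5]=[CH2:4])=[N+:8]=[N-:3])co1>>c1cc([C:9]2=[CH:5][CH2:4][N:3]=[N:8]2)co1`: a vinyl group and a furan ring. The step drawn here, read from left to right, is a 1,5-electrocyclisation of a vinyldiazo compound to a 3H-pyrazole. The furan ring is attached through a ring carbon that has no bond to the ring oxygen, and it carries no further substituent. C9 bears no hydrogen. Its neighbour in the vinyl group is C5, which bears one hydrogen and is drawn with a double bond to C4, the methylene end of that group. The diazo group runs from C9 through N8 to N3. N8 is the inner nitrogen, with a formal positive charge, and N3 is the terminal nitrogen, with a formal negative charge and no substituent. The two charges cancel, and the reactant carries no net charge. Read along its bonds, the reactant holds an open row of five atoms, C4, C5, C9, N8 and N3, with a carbon at one end, a nitrogen at the other, and the furan ring on the middle atom, C9. One bond forms in the step: C4-N3, which joins the two ends of the row. C4-C5 drops to a single bond. C5-C9 rises to a double bond, and C9-N8 drops to a single bond. N8-N3 is drawn as a double bond on both sides of the arrow. The product is a five-membered ring of three carbons and two adjacent nitrogens, closed by the new bond. C4 now bears N3 beside its two hydrogens, both nitrogens are drawn without formal charge, and C9 still bears the furan ring, which is drawn the same on both sides. Both barriers count from the reactant at its lowest located minimum, at B3LYP-D3(BJ)/def2-SVP in the gas phase, with geometries and harmonic frequencies of that level; in this class one molecule passes through the saddle point. Vibrations keep half a quantum each even at absolute zero: the zero-point energy; its change on the way to the saddle point goes into the barrier. 23.5 kcal/mol in electronic energy, 22.7 kcal/mol with zero-point energy: a correction of -0.8 kcal/mol. 57 reactions of the class are counted: their median correction is -1.0 kcal/mol, and four of five run from -1.2 kcal/mol to -0.8 kcal/mol. Taking 1.0 kcal/mol off the electronic barrier of each of these reactions gave the one with zero-point energy to within 0.2 kcal/mol in at least four cases in five: the margin to keep. 23.5 kcal/mol less 1.0 kcal/mol leaves 22.5 kcal/mol; computed: 22.7 kcal/mol; the gap, 0.2 kcal/mol, lies inside the margin.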